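`C[Si:4]C.C[SiH:1](C)C`

Two methyl groups sit on Si4 in `C[Si:4]C`, and that silicon carries nothing else. Three methyl groups and H1 sit on Si1 in `C[SiH:1](C)C`. The step as drawn reads `C[Si:4]C.C[SiH:1](C)C>>C[SiH:4](C)[Si:1](C)(C)C`. In the product Si4 carries two methyl groups, Si1 and the former H1, while Si1 keeps its three methyl groups. What does the drawing alone settle? Three bonds change: Si4-Si1 and Si4-H1 form, and Si1-H1 breaks. The step drawn here, read from left to right, is an insertion of a silylene into the Si-H bond of a hydrosilane. The drawing says nothing on how those three changes are timed or what they cost.

The forecaster pictured the empty orbital on Si4 reaching for H1 first. It reasoned that Si1-H1 would change before Si4-Si1. The lone pair on Si4 should swing in only later to close Si4-Si1. The forecaster expected a low barrier because Si1-H1 should be weak and the two new bonds should strongly stabilise the product. The forecaster reasoned that so exothermic a step should reach an early transition state. It expected the path to run in a single stage with no plateau.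

Each of these claims has to be tested, and a sceptic settles the terms of the test before accepting any figure. Unless something else is named, an energy here is an electronic energy at B3LYP-D3(BJ)/def2-SVP in the gas phase, and a barrier is counted from the complex of the two partners. The bond orders are of Wiberg's kind, in the IAO basis.

Start with Si4 and Si1: how far apart do they stand at the opening of the stretch? 1% into the stretch of the path in which the bonds change, the electronic energy at B3LYP-D3(BJ)/def2-SVP in the gas phase stands at 0.3 kcal/mol above the complex of the two partners; Si4-Si1 is 2.95 Å long (bond order 0.18), Si4-H1 is 1.86 Å long (0.27), Si1-H1 is 1.53 Å long (0.66).

Now H1: how do its two bonds compare further along the stretch? 50% into that stretch the energy stands at 3.3 kcal/mol; Si4-Si1 is 2.51 Å long (bond order 0.50), Si4-H1 is 1.72 Å long (0.49), Si1-H1 is 1.66 Å long (0.45). At 50% of that stretch the path is not yet at its end: the energy there lies 47.6 kcal/mol above the minimum at the product end of the path. Next comes a -44.3 kcal/mol reaction energy in electronic energy between the minima at the two ends of the path at B3LYP-D3(BJ)/def2-SVP in the gas phase.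

Where does the transition state lie? The transition state comes at 54% of the stretch of the path in which the bonds change. The blind forecast that the transition state would be early does not hold: the three forming and breaking bonds have made 45% of their change in bond order at the transition state, on average: by that measure (under 40% early, over 60% late) it is central; where it lies on the way, in per cent of the stretch, is another measure.

Does one of the two bonds to H1 stand ahead of the other at that point? At the transition state, Si4-H1 and Si1-H1 are about equally far along. As for the sequence of the bonds, the blind forecast that Si1-H1 would change before Si4-Si1 along the path stays open: the calculation does not settle it.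

How high is the barrier, and does a second level of theory give the same figure? The calculation gives a barrier in electronic energy above the complex of the two partners at ωB97M-V/def2-TZVP//B3LYP-D3(BJ)/def2-SVP in the gas phase that comes to 2.0 kcal/mol. Beside it stands a barrier in electronic energy above the complex of the two partners at B3LYP-D3(BJ)/def2-SVP in the gas phase that comes to 3.3 kcal/mol. The blind forecast of 5.0 kcal/mol for the barrier in electronic energy above the complex of the two partners at B3LYP-D3(BJ)/def2-SVP in the gas phase was 1.7 kcal/mol too high, which counts as a hit.

And the shape of the whole change in Si4-Si1, Si4-H1 and Si1-H1: one stage or several? The blind forecast that the path would run in one stage holds: along the path the bonds change in one stage.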